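Start with what you can read straight off the drawing: `C[Se:3]c1ncco1.FC(F)(F)[C:7](=[O:9])[O:8][OH:6]>>C[Se@@:3](c1ncco1)=[O:6].FC(F)(F)[C:7]([OH:9])=[O:8]`. On the left, look at Se3. It carries a methyl group and a ring carbon. That ring is five-membered, and the carbon in question stands between the ring nitrogen and the ring oxygen. Now look at the other molecule. O6 carries H6 and is bonded to O8, and O8 sits on C7. C7 also holds O9 by a double bond, and a trifluoromethyl group.

What has to change to get from left to right? Two bonds form and two break. Se3-O6 forms and O6-O8 breaks, so O6 ends up on selenium. O6-H6 breaks and H6-O9 forms, so the hydrogen ends up on O9. In the drawing, O8-C7 rises to a double bond and C7-O9 drops to a single bond.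

The step drawn here, read from left to right, is an oxidation of a selenide to the selenoxide by a peracid.

So here are your open questions. How high is the barrier of this one saddle point? And how many correct numbers can you quote for it? You have to fix what you are counting before you can answer.

The setting, unless another is named: electronic energy, ωB97M-V/def2-TZVP//B3LYP-D3(BJ)/def2-SVP, the gas phase, with a barrier measured from the complex of the two partners.

How high is the climb, then? The calculation has an 18.5 kcal/mol barrier at ωB97M-V/def2-TZVP//B3LYP-D3(BJ)/def2-SVP in the gas phase, in electronic energy, above the complex of the two partners.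

Is that the one number for this saddle point? Hold the structures fixed and change only the way the energy is evaluated. Here, one set of structures, the saddle point and the minima on both sides as optimised at B3LYP-D3(BJ)/def2-SVP, gives a barrier in electronic energy above the complex of the two partners in the gas phase of 11.8 kcal/mol at B3LYP-D3(BJ)/def2-SVP, 6.7 kcal/mol at B3LYP/6-31G(d), 21.3 kcal/mol at M06-2X/def2-TZVP, 10.9 kcal/mol at PBE0-D3(BJ)/def2-TZVP and 18.5 kcal/mol at ωB97M-V/def2-TZVP.

Now take each value against the level that made the geometries. With B3LYP-D3(BJ)/def2-SVP as the reference, B3LYP/6-31G(d)//B3LYP-D3(BJ)/def2-SVP gives a barrier, counted from the complex of the two partners, that is 5.1 kcal/mol lower, in electronic energy in the gas phase. Next, with B3LYP-D3(BJ)/def2-SVP as the reference, M06-2X/def2-TZVP//B3LYP-D3(BJ)/def2-SVP gives a barrier, counted from the complex of the two partners, that is 9.5 kcal/mol higher, in electronic energy in the gas phase. Finally, with B3LYP-D3(BJ)/def2-SVP as the reference, PBE0-D3(BJ)/def2-TZVP//B3LYP-D3(BJ)/def2-SVP moves the barrier, counted from the complex of the two partners, by no more than 0.9 kcal/mol, in electronic energy in the gas phase: the two values count as about the same.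

Where does the step lead? On the right you have `C[Se@:3](=[O:6])c1ncco1`, with O6 on selenium, and the acid `O=C(O)C(F)(F)F`.

The step has a -36.6 kcal/mol reaction energy at B3LYP-D3(BJ)/def2-SVP in the gas phase, in electronic energy, between the minima at the two ends of the path.

It also has a -39.3 kcal/mol reaction energy at ωB97M-V/def2-TZVP//B3LYP-D3(BJ)/def2-SVP in the gas phase, in electronic energy, between the minima at the two ends of the path.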